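A: The forecaster thought at once of an acyl carbon shifting from one end of an allylic unit to the other. The reaction is `CC12C[C:5](=O)[C:8](C)(O1)[CH:4]=[CH:7]2>>CC12C[C:5](=O)[CH:7]1[CH:4]=[C:8](C)O2`.

B: What do the drawings themselves say?

A: In the reactant `CC12C[C:5](=O)[C:8](C)(O1)[CH:4]=[CH:7]2`, C5 is the carbonyl carbon and C8 bears a methyl group, the ring oxygen and C4. In the product `CC12C[C:5](=O)[CH:7]1[CH:4]=[C:8](C)O2`, C5 sits on C7 instead. C8-C5 breaks and C5-C7 forms. C8-C4 rises to a double bond, and C4-C7 drops to a single bond. The four reacting atoms make a ring of four at the saddle point.

B: And how did the forecaster reason from there to a barrier?

A: The forecaster reasoned that such a shift would have no helpful closed-shell orbital interaction. It expected the step to behave almost like a homolytic loosening of the old bond with recombination at the other allylic carbon. The forecaster thought that the radical-like centre would be steadied by the neighbouring oxygen, the methyl group and the allylic unit, and it thought the acyl centre would be steadied too. Even so, the forecaster held that the old bond should be largely gone while the new one would have formed little. On top of that, the acyl carbon would have to swing across the alkene inside a rigid bicycle. From all this a high barrier was expected.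

B: What about the geometry?

A: The forecaster expected both changing bonds to be long and alike in length, with the forming one expected to be slightly the longer. The transition state should then be central.

B: Now the geometry from the calculation.

A: The saddle point shows lengths of 2.11 Å for C5-C7 and 2.30 Å for C8-C5 at the transition state. The forming bond is the shorter, so the guess that it would be slightly the longer does not hold. On bond orders, a word on terms: by bond order is meant the Wiberg bond order in the IAO basis, by charge the IAO charge, at B3LYP-D3(BJ)/def2-SVP on the data set's geometries. The calculation gives a C5-C7 bond order of 0.35 at the transition state and a C8-C5 bond order of 0.24.

B: How far has each bond come?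

A: On that, C5-C7 has made 36% of its change in bond order, and C8-C5 has made 75% of its change in bond order. The allylic pair shows a C8-C4 bond order of 1.30 and a C4-C7 bond order of 1.21.

B: Before any energy, state the convention.

A: The convention is this: unless something else is named, an energy here is an electronic energy at B3LYP-D3/TZVP in the gas phase, and a barrier is counted from the reactant as the data set optimised it on its own. The energies are the RGD1 data set's own, at B3LYP-D3/TZVP; the set assigned the saddle point to this reaction with a trained classifier and reports no path followed from it at a DFT level; bond orders and charges are ours, at B3LYP-D3(BJ)/def2-SVP on the data set's geometries. The calculation gives a 53.0 kcal/mol barrier in electronic energy at B3LYP-D3/TZVP in the gas phase (above the reactant as the data set optimised it on its own).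

B: And the two sides against each other?

A: The calculation gives a reaction energy of 0.4 kcal/mol in electronic energy at B3LYP-D3/TZVP in the gas phase (between the molecules of the two sides, each as the data set optimised it on its own). For the way back it gives a 52.6 kcal/mol reverse barrier in electronic energy at B3LYP-D3/TZVP in the gas phase (above the product as the data set optimised it on its own).

B: Then the verdicts, item by item. The barrier?

A: On the barrier, the blind forecast of 38.0 kcal/mol for the barrier in electronic energy at B3LYP-D3/TZVP in the gas phase (above the reactant as the data set optimised it on its own) came out 15.0 kcal/mol too low.

B: The forming bond?

A: On its length, the blind forecast of 2.25 Å for C5-C7 at the transition state came out 0.14 Å too long, which counts as a hit.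

B: The breaking bond?

A: There, the forecast of 2.20 Å for C8-C5 came out 0.10 Å too short, which counts as a hit.

B: And the position of the transition state?

A: On that point, the blind forecast that the transition state would be central holds: this is a central transition state.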